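Before any energy, what does the drawing itself settle? The reactant `[O:4]=[C:6]1[CH2:7][CH:9]=[C:8](c2cccc(Cl)c2)[CH2:1]1` is a five-membered ring ketone. Its carbonyl carbon C6 carries O4 and stands between two methylene carbons, C1 and C7. C1 is bonded to C8, which bears a phenyl group with a chlorine at its meta position. C7 is bonded to C9, a ring carbon with one hydrogen, and C8 and C9 share the ring's double bond. The products are carbon monoxide, `[C-:6]#[O+:4]`, and the open diene `[CH2:7]=[CH:9][C:8](=[CH2:1])c1cccc(Cl)c1`. Two bonds must break, C7-C6 and C1-C6. C7-C9 rises to a double bond, C8-C1 rises to a double bond, C6-O4 rises to a triple bond, and C9-C8 drops to a single bond.

What could one foresee from this alone? The forecaster judged the fragmentation to be an allowed concerted one by its electron count. It reasoned that nothing here would require an intermediate, so it expected one transition state and a single stage. The forecaster thought that giving up two strong carbon-carbon single bonds would be costly, even with a conjugated diene and carbon monoxide to gain. The forecaster reasoned that loosening C7-C6 would leave an allyl fragment with the aryl group on its far terminus. Loosening C1-C6 would put that group on the central allyl carbon, which should help less. C7-C6 was therefore expected to change before C1-C6. The forecaster pictured both bonds stretched at the saddle point and expected a central transition state.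

Each of these claims needs its own measure, and each measure needs a definition. Unless something else is named, an energy here is an electronic energy at B3LYP-D3(BJ)/def2-SVP in the gas phase, and a barrier is counted from the minimum at the reactant end of the path. Likewise, the charges are IAO charges and the bond orders are of Wiberg's kind, in the IAO basis.

On the climb, how long are the two bonds to C6, and how much bond order do they keep? At 25% of the stretch of the path in which the bonds change the electronic energy at B3LYP-D3(BJ)/def2-SVP in the gas phase is 38.9 kcal/mol above the minimum at the reactant end of the path, with C7-C6 at 1.89 Å (bond order 0.72), C1-C6 at 1.76 Å (0.80).

Where along that stretch does the saddle point lie? The transition state comes at 52% of the stretch of the path in which the bonds change. The blind forecast that the transition state would be central holds: judged by how far the bond changes have come, the transition state is central.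

How high is that saddle point, and does the answer survive a second level of theory? The calculation arrives at a barrier in electronic energy above the minimum at the reactant end of the path at B3LYP-D3(BJ)/def2-SVP in the gas phase that comes to 54.6 kcal/mol. Beside it stands a barrier in electronic energy above the minimum at the reactant end of the path at ωB97M-V/def2-TZVP//B3LYP-D3(BJ)/def2-SVP in the gas phase that comes to 56.2 kcal/mol. The blind forecast of 46.0 kcal/mol for the barrier in electronic energy above the minimum at the reactant end of the path at B3LYP-D3(BJ)/def2-SVP in the gas phase was 8.6 kcal/mol too low.

A sceptic next wants the two breaking bonds timed on one common scale. C7-C6 reaches half of its change at 44% of the stretch of the path in which the bonds change, and C1-C6 reaches half of its change at 49% of that stretch. The blind forecast that C7-C6 would change before C1-C6 along the path has the numbers leaning in its favour: they put C7-C6 ahead, though not by enough on every measure for a firm call.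

What remains of the two bonds to C6 at the far end of the stretch, and what energy does the system still hold there? At 99% of the stretch of the path in which the bonds change the electronic energy at B3LYP-D3(BJ)/def2-SVP in the gas phase is 37.7 kcal/mol above the minimum at the reactant end of the path, with C7-C6 at 2.71 Å (bond order 0.05), C1-C6 at 2.65 Å (0.06).

One question is left: how many stages does the path contain between its two ends? The blind forecast that the path would run in one stage holds: the path has a single stage.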